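One bond has to be made in `C[C:7](=[O:2])[CH-:8][N+:9]#[C:1]C1CCC1>>C[c:7]1[o:2][c:1](C2CCC2)[n:9][cH:8]1`: C1-O2, and the drawing marks none as broken. O2, C7, C8, N9 and C1 form an open chain in the reactant, with a methyl group on C7 and a cyclobutyl group on C1, so joining the two ends of that chain closes a five-membered ring. C8 bears a formal negative charge and N9 a formal positive one, and the product bears neither. On the way, C7-O2 drops to a single bond, C8-C7 rises to a double bond and C1-N9 drops to a double bond. The step drawn here, read from left to right, is a ring closure of a C-acyl nitrile ylide to an oxazole.

The saddle point and the minima on both sides were optimised at B3LYP-D3(BJ)/def2-SVP in the gas phase; every other level discussed for this step is a single point on those geometries. Questions remain open for this one saddle point. How high does the barrier to the C1-O2 closure stand? Which way does each single point move that number, and by how much? Barriers are counted from the reactant at its lowest located minimum; unless something else is named they are given in electronic energy, in the gas phase, at B3LYP-D3(BJ)/def2-SVP.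

Take the shifts ahead of the barriers themselves. Two single points carry the functional name of the geometry's own level, one basis set after the other. Set against B3LYP-D3(BJ)/def2-SVP, B3LYP/6-31G(d)//B3LYP-D3(BJ)/def2-SVP moves the barrier, counted from the reactant at its lowest located minimum, by 0.7 kcal/mol, which counts as about the same, both in electronic energy in the gas phase (this shift includes the effect of dropping the dispersion correction). Next comes the other basis set under that name. Set against B3LYP-D3(BJ)/def2-SVP, B3LYP/def2-SVP//B3LYP-D3(BJ)/def2-SVP moves the barrier, counted from the reactant at its lowest located minimum, by 0.4 kcal/mol, which counts as about the same, both in electronic energy in the gas phase. A second functional name enters with two further single points, again one basis set after the other. Set against B3LYP-D3(BJ)/def2-SVP, PBE0-D3(BJ)/def2-SVP//B3LYP-D3(BJ)/def2-SVP moves the barrier, counted from the reactant at its lowest located minimum, by 0.5 kcal/mol, which counts as about the same, both in electronic energy in the gas phase. The companion level on the other basis set comes next. Set against B3LYP-D3(BJ)/def2-SVP, PBE0-D3(BJ)/def2-TZVP//B3LYP-D3(BJ)/def2-SVP lowers the barrier, counted from the reactant at its lowest located minimum, by 1.1 kcal/mol, both in electronic energy in the gas phase. One single point remains, under a third functional name. Set against B3LYP-D3(BJ)/def2-SVP, ωB97X-D/def2-TZVP//B3LYP-D3(BJ)/def2-SVP moves the barrier, counted from the reactant at its lowest located minimum, by 0.9 kcal/mol, which counts as about the same, both in electronic energy in the gas phase.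

With the shifts in place, the barriers themselves can stand side by side, in the same order of levels. In the calculation, the barrier in electronic energy above the reactant at its lowest located minimum in the gas phase, always with the saddle point and the minima on both sides as optimised at B3LYP-D3(BJ)/def2-SVP, comes to 3.3 kcal/mol at B3LYP-D3(BJ)/def2-SVP, 2.6 kcal/mol at B3LYP/6-31G(d), 2.9 kcal/mol at B3LYP/def2-SVP, 2.8 kcal/mol at PBE0-D3(BJ)/def2-SVP, 2.2 kcal/mol at PBE0-D3(BJ)/def2-TZVP and 2.4 kcal/mol at ωB97X-D/def2-TZVP.

What reaction energy belongs to this ring closure, again level by level? The geometry's own level returns a reaction energy in electronic energy between the separate, relaxed molecules of the two sides at B3LYP-D3(BJ)/def2-SVP in the gas phase that comes to -39.3 kcal/mol. For the two single points under the functional name of that level, the calculation arrives at a reaction energy in electronic energy between the separate, relaxed molecules of the two sides at B3LYP/6-31G(d)//B3LYP-D3(BJ)/def2-SVP in the gas phase that comes to -41.0 kcal/mol and at a reaction energy in electronic energy between the separate, relaxed molecules of the two sides at B3LYP/def2-SVP//B3LYP-D3(BJ)/def2-SVP in the gas phase that comes to -39.5 kcal/mol. The second functional name brings a reaction energy in electronic energy between the separate, relaxed molecules of the two sides at PBE0-D3(BJ)/def2-SVP//B3LYP-D3(BJ)/def2-SVP in the gas phase that comes to -45.7 kcal/mol and a reaction energy in electronic energy between the separate, relaxed molecules of the two sides at PBE0-D3(BJ)/def2-TZVP//B3LYP-D3(BJ)/def2-SVP in the gas phase that comes to -44.6 kcal/mol. The remaining single point closes the set with a reaction energy in electronic energy between the separate, relaxed molecules of the two sides at ωB97X-D/def2-TZVP//B3LYP-D3(BJ)/def2-SVP in the gas phase that comes to -44.7 kcal/mol.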